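Looking at `CCC(C)NC` and at what it has to become, the forecaster thought of a fragmentation forced through a ring one atom short of the comfortable size. Let us put the labels on the board: `C[CH2:6][CH:8](C)[NH:5][CH3:2]>>C[CH-:8][NH+:5]=[CH2:2].C[CH3:6]`. As drawn, C8-C6 breaks, C2-H2 breaks, and C6-H2 forms, so that the ethyl carbon C6 leaves with the hydrogen of the N-methyl group as `C[CH3:6]`. What stays is `[CH2:2]=[NH+:5][CH-:8]C`, drawn with a positive formal charge on N5 and a negative one on C8. The reacting atoms H2, C2, N5, C8 and C6 close a ring of five.

We retell the reasoning briefly. The forecaster reasoned that the charge-separated fragment would be costly with nothing around it to help. It reasoned that the saddle point should therefore look like the separated fragments. On that picture the carbon-carbon bond was expected to be stretched a good way, and the hydrogen was expected to have moved off C2 toward C6. The forecaster thought that the methyl group on C8 would do nothing for the negative carbon. It reasoned that the departing hydrocarbon would bring no drive of its own, and that the barrier should lie only a little above the cost of the reaction.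

Now we turn to the geometry of the saddle point. We start from C8-C6 at 1.55 Å at the reactant end of the path and C2-H2 at 1.11 Å. The calculation then gives lengths of 1.49 Å for C6-H2 and 2.58 Å for C8-C6 and 1.34 Å for C2-H2 at the transition state. As for the course of the path, the path runs in one stage.

How far has each bond changed? A word on the bookkeeping comes in here: the charges are IAO charges and the bond orders are of Wiberg's kind, in the IAO basis, at B3LYP-D3(BJ)/def2-SVP. By that count, C8-C6 has covered 67% of the way to its product bond order at the transition state, and C2-H2 has covered 43% of the way to its product bond order. For the new bond to hydrogen, C6-H2 has covered 44% of the way to its product bond order. Over the whole set, the three forming and breaking bonds have made 51% of their change in bond order on average. The two bonds to nitrogen deserve a look as well: the calculation gives a C8-N5 bond order of 1.38 and a C2-N5 bond order of 1.11. On the departing carbon we find -0.25 e on C6 at the reactant end of the path and -0.43 e on C6 at the transition state.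

Next we ask how high the saddle point stands. For the energies, the level is ωB97M-V/def2-TZVP//B3LYP-D3(BJ)/def2-SVP in the gas phase and the energies are given in electronic energy, unless something else is named; a barrier is counted from the minimum at the reactant end of the path. The calculation gives an 83.0 kcal/mol barrier in electronic energy above the minimum at the reactant end of the path at ωB97M-V/def2-TZVP//B3LYP-D3(BJ)/def2-SVP in the gas phase. The far end of the path comes with a reaction energy of 49.3 kcal/mol in electronic energy between the minima at the two ends of the path at ωB97M-V/def2-TZVP//B3LYP-D3(BJ)/def2-SVP in the gas phase. At this level, the barrier lies further above the cost of the reaction than the forecaster expected. Across the three methods, the same saddle point gives a barrier in electronic energy above the minimum at the reactant end of the path in the gas phase of 74.4 kcal/mol at B3LYP-D3(BJ)/def2-SVP, 82.5 kcal/mol at M06-2X/def2-TZVP and 83.0 kcal/mol at ωB97M-V/def2-TZVP.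

We go through the items one at a time. On the carbon-carbon distance: the blind forecast of 2.20 Å for C8-C6 at the transition state came out 0.38 Å too short. On the distance from C2 to the moving hydrogen: the forecast of 1.40 Å for C2-H2 came out 0.06 Å too long, which counts as a hit. On the place of the saddle point along the path: the blind forecast that the transition state would be late does not hold: this is a central transition state. On the height: the blind forecast of 80.0 kcal/mol for the barrier in electronic energy above the minimum at the reactant end of the path at ωB97M-V/def2-TZVP//B3LYP-D3(BJ)/def2-SVP in the gas phase came out 3.0 kcal/mol too low.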